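The ring in which the bonds change has five atoms at the transition state of this reaction: `COC(=O)[C:3](C)=[N+:8]=[N-:7].FC(F)(F)[C:4]#[CH:1]>>COC(=O)[C@:3]1(C)[N:8]=[N:7][C:4](C(F)(F)F)=[CH:1]1`. They are C3, N8 and N7 from the diazo ester, and C4 and C1 from the alkyne. Start with what each molecule brings. In the diazo ester, C3 carries a methyl group and the ester group, and a double bond ties it to N8, which is tied by a second double bond to the end nitrogen, N7. As drawn, N8 bears a plus charge and N7 a minus charge. In the alkyne, C4 carries the trifluoromethyl group, C1 carries the one hydrogen, and a triple bond joins them.

Which end goes to which? The drawn product answers that. C3-C1 forms, so the carbon of the diazo group ends up on the hydrogen-bearing alkyne carbon. N7-C4 forms, so the end nitrogen ends up on the carbon with the trifluoromethyl group. With these two new bonds the five atoms close into a ring with two neighbouring nitrogens. C3-N8 drops to a single bond. C1-C4 drops to a double bond. N8-N7 is drawn as a double bond on both sides of the arrow. C3 now has four single bonds, to the methyl group, the ester carbon, N8 and C1. The plus and minus signs are gone from the drawing. Two molecules become one, and every atom of both starting materials stands in the product. At the transition state the ester carbonyl group is s-trans to the reacting C3-N8 double bond.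

How high is the barrier for this step?

Each number in a solvent rests on single points at the gas-phase geometries, in electronic energy at B3LYP-D3(BJ)/def2-SVP, and is set against the gas phase; the barrier is counted from the complex of the two partners; up to 0.5 kcal/mol counts as about the same. For this step the calculation finds a barrier of 17.2 kcal/mol in the gas phase. In acetonitrile the conductor-like model lowers the barrier by 0.9 kcal/mol and SMD lowers it by 1.3 kcal/mol. In toluene the conductor-like model lowers the barrier by 0.5 kcal/mol and SMD lowers it by 0.7 kcal/mol: the first counts as about the same as in the gas phase. Acetonitrile and toluene leave the barrier about where the other does, 0.4 kcal/mol apart, both in the conductor-like model. By charge is meant the IAO charge. The labelled atoms are C3, N8, N7, C4 and C1, the ring atoms of the product as drawn, where C3-C1 and N7-C4 form, C3-N8 drops to a single bond and C1-C4 drops to a double bond. Signs aside, the labelled atoms bear 0.16 e less charge at the transition state than at the reactant end of the path. In every 100 steps computed alike whose labelled atoms bear over 0.10 e less charge, signs aside, at the transition state, acetonitrile in the conductor-like model lowers the barrier in 31, raises it in 33 and leaves it about the same in 36: this step belongs to the 31 with the lower barrier; in SMD acetonitrile lowers this step's barrier.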